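What happens, bond by bond and at what energy, in the step `N#Cc1cccc([B:2](c2cccc(C#N)c2)[CH2:3][C:8]#[N:9])c1>>N#Cc1cccc([B:2](c2cccc(C#N)c2)[N:9]=[C:8]=[CH2:3])c1`? The forecaster could see the structures and the bonds that change and could see no number of the calculation. The drawing holds enough to start from. In the reactant, B2 carries two cyanophenyl rings and the methylene carbon C3. Each ring has a cyano group of its own, and the drawing leaves these rings unchanged. C3 is joined to C8, and C8-N9 is drawn triple. In the product, B2 is bonded to N9, and the chain of C3, C8 and N9 is drawn with two double bonds. So B2-C3 breaks and B2-N9 forms, while C3-C8 rises to a double bond and C8-N9 is drawn double in place of triple. As drawn, from left to right, this step is a 1,3 shift of boron from carbon to nitrogen in alpha-boryl nitriles.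

The forecaster pictured the nitrile bending toward boron as B2-C3 stretched. The forecaster reasoned that this bending in a tight ring would be the main source of the barrier. It assumed that the two cyanophenyl groups would make the empty boron orbital readier to accept the nitrogen lone pair. The forecaster expected a central transition state because a strong boron-carbon bond would be traded for a boron-nitrogen bond of comparable strength. It expected B2-C3 to be stretched beyond its normal length and B2-N9 to be still considerably longer than its final length. It guessed one figure for the barrier and one length for each of these bonds.

The geometry comes next, beginning with the bond that must break. The calculation starts from B2-C3 measuring 1.61 Å at the reactant end of the path. The saddle point has B2-C3 measuring 2.05 Å at the transition state. The forecast of 2.05 Å for B2-C3 came out exactly right, which counts as a hit.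

The bond being made is the next question. The computed saddle point shows B2-N9 measuring 1.69 Å. The forecast of 1.80 Å for B2-N9 came out 0.11 Å too long, which counts as a hit. The path ends with B2-N9 measuring 1.40 Å at the product end of the path.

Then the energy. What follows is electronic energy at ωB97M-V/def2-TZVP on geometries from B3LYP-D3(BJ)/def2-SVP in the gas phase, with each barrier counted from the minimum at the reactant end of the path, wherever nothing else is named. Between `N#CCB(c1cccc(C#N)c1)c1cccc(C#N)c1` and `C=C=NB(c1cccc(C#N)c1)c1cccc(C#N)c1` the calculation has a -1.9 kcal/mol reaction energy in electronic energy between the minima at the two ends of the path at ωB97M-V/def2-TZVP//B3LYP-D3(BJ)/def2-SVP in the gas phase. The climb comes out as a 25.1 kcal/mol barrier in electronic energy above the minimum at the reactant end of the path at ωB97M-V/def2-TZVP//B3LYP-D3(BJ)/def2-SVP in the gas phase. The blind forecast of 29.0 kcal/mol for the barrier in electronic energy above the minimum at the reactant end of the path at ωB97M-V/def2-TZVP//B3LYP-D3(BJ)/def2-SVP in the gas phase came out 3.9 kcal/mol too high.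

How far have the bonds come at the saddle point? Charges are IAO charges and bond orders are Wiberg bond orders in the IAO basis, at B3LYP-D3(BJ)/def2-SVP. The two bonds to boron show a bond order of 0.61 for B2-N9 at the transition state and a bond order of 0.45 for B2-C3. Along the chain stand a bond order of 1.38 for C3-C8 and a bond order of 2.19 for C8-N9. The charges on the methylene carbon read -0.41 e on C3 at the reactant end of the path and then -0.35 e on C3 at the transition state. The same two points give -0.24 e on N9 at the reactant end of the path and then -0.24 e on N9 at the transition state. B2-N9 has made 48% of its change in bond order, and B2-C3 has made 59% of its change in bond order. On average the two forming and breaking bonds stand at 54% of their change in bond order. Along the path the bonds change in one stage. On the look of the saddle point, the blind forecast that the transition state would be central holds: this is a central transition state.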